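The question is which bonds have to be made and broken in `Fc1cc(F)cc([C:1]2=[C:9](C(F)(F)F)[CH2:5][C:4](=[O:2])[CH2:3]2)c1>>[O+:2]#[C-:4].Fc1cc(F)cc([C:1](=[CH2:3])[C:9](C(F)(F)F)=[CH2:5])c1`, and what barrier the step has. As drawn, from left to right, this step is a cheletropic loss of carbon monoxide from a cyclic ketone to a diene.

Two bonds break, C3-C4 and C5-C4: these are the two ring bonds of the carbonyl carbon C4. No bond forms between atoms that are apart in the reactant, and the remaining changes are changes of order in bonds already present. C3-C1 rises to a double bond, C9-C5 rises to a double bond, and C1-C9 drops to a single bond. C4-O2 is a double bond in the reactant and a triple bond in `[C-]#[O+]`.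

The reactant `[O:2]=[C:4]1[CH2:3][C:1](c2cc(F)cc(F)c2)=[C:9](C(F)(F)F)[CH2:5]1` has a five-membered ring, which runs C1, C9, C5, C4, C3 and back to C1. C3 and C5 are methylene groups, each bonded to C4 on one side and to one end of the C1-C9 double bond on the other. C1 bears a difluorophenyl group, its two fluorine atoms meta to the point of attachment, and C9 bears a trifluoromethyl group. Neither C1 nor C9 carries a hydrogen. The two methylene groups differ as drawn: C3 is attached to the aryl-bearing carbon, and C5 to the carbon with the trifluoromethyl group.

The ring is gone in the diene `[CH2:3]=[C:1]([C:9](=[CH2:5])C(F)(F)F)c1cc(F)cc(F)c1`, an open chain with methylene ends at C3 and C5, and with the aryl group and the trifluoromethyl group on its two inner carbons.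

The geometries come from B3LYP-D3(BJ)/def2-SVP; the barriers, electronic energies in the gas phase, count from the reactant at its lowest located minimum. This step's barrier is 53.7 kcal/mol at M06-2X/def2-TZVP and 55.9 kcal/mol at ωB97M-V/def2-TZVP: it moves by +2.2 kcal/mol. Of its class 378 steps are computed alike: for them that move has a median of +2.4 kcal/mol, and eight of ten lie between +2.0 kcal/mol and +2.7 kcal/mol: this step lies inside that span. What to allow for on a next step of this class computed alike: 0.4 kcal/mol around the barrier at M06-2X/def2-TZVP with the class's median added, as in eight of ten or more of these steps. This step's own sum, 56.1 kcal/mol, misses its barrier at ωB97M-V/def2-TZVP by 0.2 kcal/mol: within the allowance.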